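`CC[N+:3](=[CH2:1])[O-:5].CC(=O)OC[C:7]#[C:2]C`

Let us start with the ring of five atoms in which the bonds change: C1, N3, O5, C2 and C7. We put the whole reaction on the board: `CC[N+:3](=[CH2:1])[O-:5].CC(=O)OC[C:7]#[C:2]C>>CC[N:3]1[CH2:1][C:7](COC(C)=O)=[C:2](C)[O:5]1`. The step drawn here, read from left to right, is a 1,3-dipolar cycloaddition of a nitrone to an alkyne.

In the nitrone `CC[N+:3](=[CH2:1])[O-:5]`, C1, the methylene end, is double-bonded to N3, and N3 is bonded to O5. N3 also carries the ethyl group and the formal positive charge, and O5 carries the formal negative charge. In the alkyne `CC(=O)OC[C:7]#[C:2]C`, C7 and C2 are joined by a triple bond. C2 bears a methyl group; C7 bears a methylene group that leads through oxygen to the ester group.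

Now the right-hand side, `CC[N:3]1[CH2:1][C:7](COC(C)=O)=[C:2](C)[O:5]1`. Here C1 stands between N3 and C7, O5 stands between N3 and C2, and C7 and C2 are joined by a double bond. The ethyl group stays on N3, the methyl group on C2, and the ester side chain on C7; no atom carries a formal charge. Reading the two sides against each other, we see two bonds form, C1-C7 and O5-C2. C1-N3 drops to a single bond. C7-C2 is triple on the left and double on the right. Those are the structures; the rest we take from the calculation.

Two conventions come now. Unless the sentence names something else, read every energy as electronic energy at B3LYP-D3(BJ)/def2-SVP in the gas phase and every barrier as measured from the complex of the two partners. The bond orders are of Wiberg's kind, in the IAO basis.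

We look at the pair C1 and C7 and the pair O5 and C2 on the way up: 26% into the stretch of the path in which the bonds change, the electronic energy at B3LYP-D3(BJ)/def2-SVP in the gas phase stands at 16.5 kcal/mol above the complex of the two partners; C1-C7 is 2.40 Å long (bond order 0.16), O5-C2 is 2.30 Å long (0.15).

Where does the transition state lie? The transition state lies at 42% of the stretch of the path in which the bonds change. How high is that saddle point? The calculation gives a 19.0 kcal/mol barrier above the complex of the two partners, in electronic energy at B3LYP-D3(BJ)/def2-SVP in the gas phase. Beside that barrier stands a 21.0 kcal/mol barrier above the complex of the two partners, in electronic energy at ωB97M-V/def2-TZVP//B3LYP-D3(BJ)/def2-SVP in the gas phase.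

Is that transition state early or late? Early or late is judged here by the bond orders: on average the two forming bonds have come 31% of their way at the transition state (early under 40%, late over 60%), which makes it early; the place on the way, in per cent of the stretch, is a second measure. Along the path the bonds change in one stage.

What do C1-C7 and O5-C2 look like on the far side of the saddle point? 73% into the stretch of the path in which the bonds change, the electronic energy at B3LYP-D3(BJ)/def2-SVP in the gas phase stands at 0.3 kcal/mol above the complex of the two partners; C1-C7 is 1.75 Å long (bond order 0.82), O5-C2 is 1.77 Å long (0.72). At 73% of that stretch the path is not yet at its end: the energy there lies 40.5 kcal/mol above the minimum at the product end of the path. For the step as drawn, the calculation finds a reaction energy that comes to -40.2 kcal/mol between the minima at the two ends of the path, in electronic energy at B3LYP-D3(BJ)/def2-SVP in the gas phase.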